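`C1CC1[N+:1](=[CH2:6])[O-:2].C[C:5](C)=[CH:3]C(F)(F)F`

Take the ring of five atoms in which the bonds change: C6, N1, O2, C5 and C3, joined in that order once the reaction is through. Here is the reaction as drawn, so you can find each label: `C1CC1[N+:1](=[CH2:6])[O-:2].C[C:5](C)=[CH:3]C(F)(F)F>>C[C:5]1(C)[O:2][N:1](C2CC2)[CH2:6][C@@H:3]1C(F)(F)F`. As drawn, from left to right, this step is a 1,3-dipolar cycloaddition of a nitrone to an alkene.

Now read the structures with me. What sits on the left? A chain of three atoms, C6, N1 and O2. N1 bears the cyclopropyl ring, a double bond to C6 and a single bond to O2; it carries a formal positive charge, and O2 a formal negative one. What sits on the right? C3 and C5 share a double bond; C3 bears the trifluoromethyl group and one hydrogen, while C5 bears two methyl groups. Which bonds must change? Two bonds form, C6-C3 and O2-C5. C6-N1 drops to a single bond, and C3-C5 drops to a single bond as well. In the drawn product you find no formal charge on N1 or O2. This path runs through the exo transition state. So what stays open for you is the place of the transition state, the height of the barrier, and the order in which the two new bonds form.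

Two conventions for the walk along the path: energies are given in electronic energy at B3LYP-D3(BJ)/def2-SVP in the gas phase and a barrier is counted from the complex of the two partners, unless something else is named. Also, the bond orders are of Wiberg's kind, in the IAO basis.

Look at C6-C3 and O2-C5 here: the point at 50% of the stretch of the path in which the bonds change has an electronic energy at B3LYP-D3(BJ)/def2-SVP in the gas phase of 14.3 kcal/mol above the complex of the two partners, with 2.26 Å for C6-C3 (bond order 0.33), 2.11 Å for O2-C5 (0.31). Where does the transition state lie in that stretch? The transition state lies at 52% of the stretch of the path in which the bonds change. How high is the climb? The calculation gives a barrier that comes to 14.3 kcal/mol in electronic energy above the complex of the two partners at B3LYP-D3(BJ)/def2-SVP in the gas phase. Beside it stands a barrier that comes to 17.2 kcal/mol in electronic energy above the complex of the two partners at ωB97M-V/def2-TZVP//B3LYP-D3(BJ)/def2-SVP in the gas phase. How far have the two forming bonds come at the transition state? The two forming bonds have made 37% of their change in bond order at the transition state, on average: by that measure (under 40% early, over 60% late) it is early; where it lies on the way, in per cent of the stretch, is another measure. Do C6-C3 and O2-C5 change together, or one after the other? Along the path C6-C3 and O2-C5 change together. The path has a single stage.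

Now go on along the path, and look again at C6-C3 and O2-C5: the point at 76% of the stretch of the path in which the bonds change has an electronic energy at B3LYP-D3(BJ)/def2-SVP in the gas phase of 6.0 kcal/mol above the complex of the two partners, with 1.91 Å for C6-C3 (bond order 0.72), 1.84 Å for O2-C5 (0.63). At 76% of that stretch the path is not yet at its end: the energy there lies 28.0 kcal/mol above the minimum at the product end of the path. The whole step comes with a -22.0 kcal/mol reaction energy in electronic energy between the minima at the two ends of the path at B3LYP-D3(BJ)/def2-SVP in the gas phase.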